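`[CH2:9]=[N+:2]=[N-:4].CC[C:7]#[C:6]C>>CC[C:7]1=[C:6](C)[N:4]=[N:2][CH2:9]1`

`CC[CH:9]=[N+:2]=[N-:4].CC[C:7]#[C:6]C>>CC[C@@H:9]1[N:2]=[N:4][C:6](C)=[C:7]1CC`

One class holds both reactions shown: taken from left to right as drawn, either one is a 1,3-dipolar cycloaddition of a diazo compound to an alkyne.

The single change between the two structures is on C9: the hydrogen member has two hydrogens there, and the ethyl member has one hydrogen and an ethyl group. Left-hand side, in both: two separate molecules, a diazo compound and an alkyne. The diazo compound is the open chain C9, N2, N4, with a formal positive charge on N2 and a formal negative charge on N4; the alkyne has its triple bond between C7 and C6. Right-hand side, in both: one neutral molecule, a five-membered ring of C9, N2, N4, C6 and C7. New on that side are the bonds C9-C7 and N4-C6, and these two close the ring. C9-N2 drops to a single bond, and C7-C6 is a double bond there in place of the triple bond. No pair of bonded atoms comes apart. The changed group stands directly on C9, an atom whose bonds change, on both sides: on the left it is on the diazo carbon, bonded to N2, and on the right on the ring carbon between N2 and C7. In the ethyl member's product, C9 is drawn as a stereocentre.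

Which member has the lower, that is the more negative, reaction energy is said only for differences above 1.0 kcal/mol; neither the kind of energy nor the medium changes: each number is an electronic reaction energy in the gas phase; a reaction energy is, for both members, the difference between the separate, relaxed molecules of the two sides, left-hand side subtracted from right-hand side; at neither level is a structure relaxed again: reactants and products stand as optimised at B3LYP-D3(BJ)/def2-SVP.

The hydrogen member has a reaction energy of -53.1 kcal/mol at B3LYP-D3(BJ)/def2-SVP, the ethyl member one of -55.7 kcal/mol; the ethyl member's reaction energy is the lower of the two, by 2.6 kcal/mol.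

Taken at ωB97M-V/def2-TZVP, the reaction energy is -55.7 kcal/mol in the hydrogen member's case and -58.8 kcal/mol in the ethyl member's: a difference of 3.1 kcal/mol, and the ethyl member lies lower.

Subtracting the hydrogen member's reaction energy from the ethyl member's gives the energy of a formal exchange: the ethyl member's reaction forwards, the hydrogen member's backwards.

On going from B3LYP-D3(BJ)/def2-SVP to ωB97M-V/def2-TZVP the reaction energy of the hydrogen member shifts by -2.6 kcal/mol, the one of the ethyl member by -3.1 kcal/mol; with its sign, the difference is -2.6 kcal/mol before and -3.1 kcal/mol after the change, 0.5 kcal/mol apart.

The count for this class covers 566 pairs built from 491 reactions: 0.5 kcal/mol is the median size of a difference's change, 2.5 kcal/mol that of a reaction energy's shift; in eight pairs out of ten the change is 1.4 kcal/mol or less; a lower member can be named at B3LYP-D3(BJ)/def2-SVP in 448 pairs: at ωB97M-V/def2-TZVP the same member is lower in 405, the other in 11, and the call is too close in 32; this pair is one of the pairs counted for the class.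

On a further pair from this class, the difference at ωB97M-V/def2-TZVP can be put equal to the one at B3LYP-D3(BJ)/def2-SVP, a rule that is off by 1.4 kcal/mol or less eight times out of ten; in 405 of the 448 ranked pairs the lower member stays the same; one reaction energy alone shifts by 2.5 kcal/mol in the median, at least double the 0.5 kcal/mol of a difference; agreement between the two settings is counted; the accuracy of either level is a separate matter.

For this pair the rule is off by 0.5 kcal/mol, a miss within the 1.4 kcal/mol that covers eight pairs in ten; at B3LYP-D3(BJ)/def2-SVP as at ωB97M-V/def2-TZVP, the lower reaction energy belongs to the ethyl member.

How often such an estimate holds was counted on some computed cases of the class; for further cases it may hold less often.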